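In `[N-:4]=[N+:9]=[O:3].COc1ccc([C:5]#[CH:7])cc1>>COc1ccc(-[c:5]2[o:3][n:9][n:4][cH:7]2)cc1`, the reacting carbon C5 bears an aryl ring with a methoxy group para to the alkyne, and its neighbour C7, the terminal alkyne carbon, bears one hydrogen. As drawn, from left to right, this step is a 1,3-dipolar cycloaddition of nitrous oxide to an alkyne. The partner of the alkyne is a chain of three atoms with no substituent: N4 at one end with a formal negative charge, N9 in the centre with a formal positive charge, and O3 at the other end. Two bonds form, each joining an end of that chain to an alkyne carbon: O3-C5 links the oxygen to the aryl-bearing carbon, and N4-C7 links the terminal nitrogen to the hydrogen-bearing carbon. O3-N9, drawn double in the reactant, drops to a single bond. C5-C7, a triple bond in the alkyne, becomes a bond of the new ring, whose atoms run O3, N9, N4, C7, C5. Neither formal charge remains in the product as drawn. A solvent model enters by single points alone, on the geometries optimised in the gas phase; as its zero a barrier has the separated molecules; the level is B3LYP-D3(BJ)/def2-SVP throughout, and the kind of energy is electronic. In a conductor-like polarizable continuum model of acetonitrile this step's barrier is 24.5 kcal/mol; in the SMD (solvation model based on density) continuum model of acetonitrile it is 23.4 kcal/mol, a shift of -1.1 kcal/mol with the change of model. Taking the 99 counted steps of the class together, the median of the shifts is -1.1 kcal/mol, and -1.2 kcal/mol to -0.7 kcal/mol is the span of eight in ten; this step belongs to those counted and lies within that span. For a further step that belongs to this class, take 1.1 kcal/mol off the value in the conductor-like model of acetonitrile, and the result estimates that step's barrier in the SMD model of acetonitrile; that estimate has a margin of 0.4 kcal/mol, the span's greatest distance from the median; the margin speaks of the shift alone and leaves open whether either model is right. Put to this step, the rule gives 24.5 kcal/mol less 1.1 kcal/mol, or 23.4 kcal/mol: to the tenth the barrier computed in the SMD model of acetonitrile; without the 1.1 kcal/mol of the rule the gap is 1.1 kcal/mol.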